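The forecaster thought of the methoxy group as soon as it saw the two structures. The step in question is `C[CH:8]=[N+:9]=[N-:7].CO[C:5]#[C:6]C>>CO[C:5]1=[C:6](C)[N:7]=[N:9][C@H:8]1C`. As drawn, from left to right, this step is a 1,3-dipolar cycloaddition of a diazo compound to an alkyne. Partner A is `C[CH:8]=[N+:9]=[N-:7]`, which bears N7, C8 and N9, and partner B is `C[C:6]#[C:5]OC`, which bears C5 and C6.

Read the drawing atom by atom. In partner A, C8 carries a methyl group and a hydrogen and is joined to N9, the centre of the chain, which bears the formal plus charge. N7, at the end of the chain, bears the formal minus charge. In partner B, C5 and C6 share the triple bond, with the methoxy group on C5 and a methyl group on C6. Two bonds form, C8-C5 and N7-C6, and that closes a ring of five atoms: C5, C6, N7, N9 and C8. In the drawn product C8-N9 drops to a single bond, and C5-C6 is a double bond with the methoxy group on one end and the methyl group on the other. C8 ends up as the one ring atom with a hydrogen on it.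

The forecaster reasoned that the oxygen of the methoxy group would push electrons onto C6. That should leave C5 as the electrophilic end of the triple bond. It judged C8 to be the nucleophilic end of partner A and N7 the weaker nucleophile. The forecaster mistakenly argued that the best match would pair C8 with C6, though by these polarities the nucleophilic C8 matches the electrophilic C5. It therefore wrongly thought the drawn pairing of C8 with C5 and N7 with C6 mismatched in frontier-orbital terms. The forecaster expected this supposed mismatch and the methyl groups on C6 and C8 to push the barrier up.

For the lengths, the forecaster reasoned that a rigid alkyne and a linear dipole would keep both new bonds from getting short at the transition state. It expected C8-C5 to profit from polarity and be the more advanced of the two. In the forecaster's view N7-C6 should trail, with both of its ends rich in electrons. The forecaster reasoned that a strongly exergonic ring closure should put the transition state roughly midway. It concluded that the transition state would be central.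

Now the calculation. It locates a transition state with a single imaginary frequency of 434i cm-1, and along the path the bonds change in one stage. The optimised structure has C8-C5 at 2.21 Å at the transition state. The forecast of 2.20 Å for C8-C5 turned out 0.01 Å too short, which counts as a hit. As for the nitrogen end of the new ring, the structure shows N7-C6 at 2.48 Å, and the forecast of 2.50 Å for N7-C6 turned out 0.02 Å too long, which counts as a hit. The finished ring has C8-C5 at 1.50 Å at the product end of the path and N7-C6 at 1.43 Å.

A definition comes in here. By bond order is meant the Wiberg bond order in the IAO basis, by charge the IAO charge, at B3LYP-D3(BJ)/def2-SVP. How far have the bonds come at the transition state? The two new ones show C8-C5 with a bond order of 0.28 at the transition state and N7-C6 with a bond order of 0.20. Bonds already present in the partners stand at C8-N9 with a bond order of 1.31, C5-C6 with a bond order of 2.45 and N9-N7 with a bond order of 2.31. Measured against the whole path, C8-C5 has made 28% of its change in bond order, and N7-C6 has made 18% of its change in bond order. The two forming bonds have made 23% of their change in bond order on average, and the structure has a synchronicity of 0.78 at the transition state. The blind forecast that the transition state would be central does not hold: this is an early transition state.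

Energies need a convention, and here energies are given in free energy (low modes after Grimme, 1 atm) at ωB97M-V/def2-TZVP//B3LYP-D3(BJ)/def2-SVP in the gas phase and a barrier is counted from the complex of the two partners, unless something else is named. The step as a whole has a reaction energy that comes to -55.2 kcal/mol in free energy (low modes after Grimme, 1 atm) between the minima at the two ends of the path at ωB97M-V/def2-TZVP//B3LYP-D3(BJ)/def2-SVP in the gas phase. Between the two partners, the gap from the HOMO of partner B to the LUMO of partner A at B3LYP-D3(BJ)/def2-SVP, 4.9 eV, is smaller than the gap from the HOMO of partner A to the LUMO of partner B at B3LYP-D3(BJ)/def2-SVP, 7.2 eV. Charge passes between them as well: partner A has given up 0.13 e of charge at the transition state, and partner B has taken up 0.13 e of charge at the transition state. Bending the partners into their shapes at the saddle point costs energy, and the electronic distortion energy of partner A at B3LYP-D3(BJ)/def2-SVP in the gas phase, 14.2 kcal/mol, is larger than that of partner B, 10.7 kcal/mol. The 14.2 kcal/mol of electronic energy to distort partner A, the 10.7 kcal/mol of electronic energy to distort partner B and the electronic interaction energy of -14.2 kcal/mol between them add up to the barrier of 10.7 kcal/mol in electronic energy above the separated molecules at B3LYP-D3(BJ)/def2-SVP in the gas phase. The height that the step has to clear is a 19.7 kcal/mol barrier in free energy (low modes after Grimme, 1 atm) above the complex of the two partners at ωB97M-V/def2-TZVP//B3LYP-D3(BJ)/def2-SVP in the gas phase. The blind forecast of 27.0 kcal/mol for the barrier in free energy (low modes after Grimme, 1 atm) above the complex of the two partners at ωB97M-V/def2-TZVP//B3LYP-D3(BJ)/def2-SVP in the gas phase turned out 7.3 kcal/mol too high.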